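The ring of atoms in which the bonds change can be read from the reaction as drawn: `FC(F)(F)c1cccc([N:5]=[N+:1]=[N-:9])c1.CO/[CH:7]=[CH:3]/C>>CO[C@@H:7]1[N:5](c2cccc(C(F)(F)F)c2)[N:1]=[N:9][C@H:3]1C`. The azide `[N-:9]=[N+:1]=[N:5]c1cccc(C(F)(F)F)c1` offers N5, N1 and N9, the alkene `C/[CH:3]=[CH:7]/OC` offers C7 and C3, and at the saddle point these reacting atoms form a ring of five atoms. N5 bears the aryl ring with its trifluoromethyl group, C7 bears the methoxy group and C3 the methyl group. Two bonds form, N5-C7 and N9-C3. C7-C3 drops to a single bond, and N5-N1 drops to a single bond as well. The step drawn here, read from left to right, is a 1,3-dipolar cycloaddition of an azide to an alkene.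

The saddle point and the minima on both sides were optimised at B3LYP-D3(BJ)/def2-SVP in the gas phase; each further level is a single point on those structures. What does each further level do to the barrier of this one saddle point? How high does the barrier stand at each level, and what reaction energy goes with each? Here the level is B3LYP-D3(BJ)/def2-SVP in the gas phase, energies are told in electronic energy and a barrier is measured from the separated molecules, save where something else is named.

The shifts come before the barriers. The first comparison takes the dispersion term away from the geometry's own level. At B3LYP-D3(BJ)/def2-SVP, in electronic energy, the D3(BJ) dispersion term lowers the barrier, counted from the separated molecules, by 7.2 kcal/mol. The next level carries another functional in its name and keeps the basis set. Set against B3LYP-D3(BJ)/def2-SVP, PBE0-D3(BJ)/def2-SVP//B3LYP-D3(BJ)/def2-SVP moves the barrier, counted from the separated molecules, by 0.3 kcal/mol: the two values count as about the same; both barriers are in electronic energy in the gas phase. The remaining level keeps that functional and changes the basis set. Set against B3LYP-D3(BJ)/def2-SVP, PBE0-D3(BJ)/def2-TZVP//B3LYP-D3(BJ)/def2-SVP raises the barrier, counted from the separated molecules, by 3.4 kcal/mol; both barriers are in electronic energy in the gas phase.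

The barriers themselves stand in the same order of levels, with the geometry's own level at the head. Level after level on the same structures (the saddle point and the minima on both sides, from B3LYP-D3(BJ)/def2-SVP), the barrier in electronic energy above the separated molecules in the gas phase reads 11.5 kcal/mol at B3LYP-D3(BJ)/def2-SVP, 18.7 kcal/mol at B3LYP/def2-SVP, 11.8 kcal/mol at PBE0-D3(BJ)/def2-SVP and 14.9 kcal/mol at PBE0-D3(BJ)/def2-TZVP.

Now the reaction energies, for the product `CO[C@H]1[C@H](C)N=NN1c1cccc(C(F)(F)F)c1` set against the two reactants. For the geometry's own level, the calculation arrives at a reaction energy that comes to -30.8 kcal/mol in electronic energy between the separate, relaxed molecules of the two sides at B3LYP-D3(BJ)/def2-SVP in the gas phase. With the dispersion term taken away, the step has a reaction energy that comes to -22.3 kcal/mol in electronic energy between the separate, relaxed molecules of the two sides at B3LYP/def2-SVP//B3LYP-D3(BJ)/def2-SVP in the gas phase. The next entry is a reaction energy that comes to -38.1 kcal/mol in electronic energy between the separate, relaxed molecules of the two sides at PBE0-D3(BJ)/def2-SVP//B3LYP-D3(BJ)/def2-SVP in the gas phase. The remaining level closes the series with a reaction energy that comes to -33.1 kcal/mol in electronic energy between the separate, relaxed molecules of the two sides at PBE0-D3(BJ)/def2-TZVP//B3LYP-D3(BJ)/def2-SVP in the gas phase.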